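`C[C@@H:9]1[CH:6]=[C:7](C(F)(F)F)[CH2:1][S:4]1(=O)=O`

Let us begin with the bonds on the board. C9-S4 and C1-S4 both break. C9-C6 rises to a double bond, C7-C1 rises to a double bond, and C6-C7 drops to a single bond. The reactant is a five-membered ring of one sulfur atom and four carbons. S4 leaves with both its oxygens as sulfur dioxide, and C9, C6, C7 and C1 stay joined in one chain, which becomes the diene. C9 carries the methyl group, and C1 is the methylene of the ring.

We have two members in front of us, the trifluoromethyl member `C[C@@H:9]1[CH:6]=[C:7](C(F)(F)F)[CH2:1][S:4]1(=O)=O` and the fluoro member `C[C@@H:9]1[CH:6]=[C:7](F)[CH2:1][S:4]1(=O)=O`. They differ in the group on C7 and in nothing else. The whole step for the first of them reads `C[C@@H:9]1[CH:6]=[C:7](C(F)(F)F)[CH2:1][S:4]1(=O)=O>>C/[CH:9]=[CH:6]/[C:7](C(F)(F)F)=[CH2:1].O=[S:4]=O`, and for the second `C[C@@H:9]1[CH:6]=[C:7](F)[CH2:1][S:4]1(=O)=O>>C/[CH:9]=[CH:6]/[C:7](F)=[CH2:1].O=[S:4]=O`. Where does the group stand relative to the reacting atoms? C7 has no bond to S4, but it is joined to C1, and C1 loses its bond to S4. C7 is also an end of both C7-C1 and C6-C7.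

Two questions are open. What does exchanging this one group do to the barrier? And what does it do to the breaking bonds at the transition state?

The level is ωB97M-V/def2-TZVP//B3LYP-D3(BJ)/def2-SVP in the gas phase and the energies are given in electronic energy, unless something else is named; a barrier is counted from the reactant at its lowest located minimum. On the barrier itself, going from the fluoro member to the trifluoromethyl member raises the barrier in electronic energy above the reactant at its lowest located minimum at ωB97M-V/def2-TZVP//B3LYP-D3(BJ)/def2-SVP in the gas phase by 2.1 kcal/mol, from 31.2 kcal/mol to 33.3 kcal/mol.

Now we look at each transition state in turn. The bond orders are of Wiberg's kind, in the IAO basis, at B3LYP-D3(BJ)/def2-SVP. The group on C7 stands next to C1. The bond to ask about next is C1-S4. How far has it come in each member? In the calculation, the share of its change in bond order that C1-S4 has made at the transition state of the fluoro member, 44%, is smaller than that at the transition state of the trifluoromethyl member, 51%.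

What about C9-S4, the other breaking bond, and how evenly do the two bonds change? The two members are about the same in the share of its change in bond order that C9-S4 has made and the synchronicity, all at the transition state.

Turning to the progress of the step as a whole, the two breaking bonds have made 52% of their change in bond order on average at the transition state of the fluoro member, while the two breaking bonds have made 57% of their change in bond order on average at the transition state of the trifluoromethyl member.

Where on the path does each saddle point stand? The transition state is central in both members.

And where does the step end, with the diene and sulfur dioxide apart? The reaction energy in electronic energy between the separate, relaxed molecules of the two sides at ωB97M-V/def2-TZVP//B3LYP-D3(BJ)/def2-SVP in the gas phase for the fluoro member, 13.1 kcal/mol, is lower than that for the trifluoromethyl member, 16.4 kcal/mol.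

How far does the difference in barrier hang on the method? The barrier in electronic energy above the reactant at its lowest located minimum at B3LYP-D3(BJ)/def2-SVP in the gas phase for the trifluoromethyl member, 20.1 kcal/mol, is higher than that for the fluoro member, 18.2 kcal/mol.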